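Of the two carbon-carbon bonds that close this four-membered ring, which does the path build first? The reaction as drawn is `O=[C:3]=[C:2](F)F.FC(F)(F)O[C:1]#[C:4]C(F)(F)F>>O=[C:3]1[C:2](F)(F)[C:1](OC(F)(F)F)=[C:4]1C(F)(F)F`. The step drawn here, read from left to right, is a [2+2] cycloaddition of a ketene with an alkyne to a cyclobutenone. Partner A is `O=[C:3]=[C:2](F)F`, which bears C2 and C3, and partner B is `FC(F)(F)[C:4]#[C:1]OC(F)(F)F`, which bears C1 and C4.

The structures settle the bookkeeping. C2 bears two fluorine atoms, and C3 bears the oxygen. In partner B, C1 carries the trifluoromethoxy group and C4 carries the trifluoromethyl group. Two bonds form, C2-C1 and C3-C4. C2-C3 drops to a single bond, and C4-C1, a triple bond in partner B, is drawn as a double bond in the product. The product is a four-membered ring. Three questions remain open. What does the saddle point look like, which partner gives electrons, and how high is the barrier?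

The optimised saddle point has a single imaginary frequency of 311i cm-1, and its geometry has C2-C1 at 2.96 Å and C3-C4 at 1.98 Å at the transition state. The distances alone leave open how much bonding exists across each gap. The bond orders are of Wiberg's kind, in the IAO basis and the charges are IAO charges, at B3LYP-D3(BJ)/def2-SVP. The saddle point carries a C3-C4 bond order of 0.34 at the transition state and a C2-C1 bond order of 0.07. C3-C4 has covered 33% of the way to its product bond order. C2-C1 has covered 7% of the way to its product bond order. The motion across the saddle point tells the same bonds apart: of the stretching of the two forming bonds in the imaginary mode, C3-C4 makes up 95%. This gives the answer to the opening question: along the path C3-C4 changes before C2-C1. The path runs in two stages through a single transition state, with no minimum between them, and the saddle point is early.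

Next comes the direction of electron flow, and with it the energies. Unless something else is named, an energy here is an electronic energy at ωB97M-V/def2-TZVP on geometries from B3LYP-D3(BJ)/def2-SVP in the gas phase and a barrier is counted from the complex of the two partners. The gap from the HOMO of partner A to the LUMO of partner B at B3LYP-D3(BJ)/def2-SVP, 6.2 eV, is larger than the gap from the HOMO of partner B to the LUMO of partner A at B3LYP-D3(BJ)/def2-SVP, 5.7 eV. In the calculation, partner B has given up 0.18 e of charge at the transition state, and partner A has taken up 0.18 e of charge at the transition state.

What does it cost to bend each partner into shape? The electronic distortion energy of partner A at B3LYP-D3(BJ)/def2-SVP in the gas phase, 11.7 kcal/mol, is larger than that of partner B, 4.8 kcal/mol. The bent partners then attract each other with an electronic interaction energy of -11.1 kcal/mol between the two distorted partners at the transition state at B3LYP-D3(BJ)/def2-SVP in the gas phase.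

How high is the climb? The calculation gives a barrier that comes to 14.2 kcal/mol above the complex of the two partners, in electronic energy at ωB97M-V/def2-TZVP//B3LYP-D3(BJ)/def2-SVP in the gas phase. Where does the step end? The path closes at the cyclobutenone with a -79.2 kcal/mol reaction energy between the minima at the two ends of the path, in electronic energy at ωB97M-V/def2-TZVP//B3LYP-D3(BJ)/def2-SVP in the gas phase.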